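The forecaster had before it the drawn structures, the list of bonds that change, and the question; no energy, length or bond order of the calculation was available to it. The reactant `C/C=C(C)/[O+]=[CH:3]\[NH:6][O-:9]` is drawn with a positive formal charge on the oxygen that is double-bonded to C3 and a negative formal charge on O9. O9 is joined to N6, and N6 to C3, so a single atom separates the two centres that must meet. In the product `C/C=C(\C)O[CH:3]1[O:9][NH:6]1` the bond C3-O9 forms, and C3, N6 and O9 make up a ring of three atoms, while the butenyl ether group stays attached to C3 through its oxygen, now drawn neutral.

From these structures the forecaster reasoned that separated charges would be costly without a surrounding medium, so that any step cancelling them should go readily. It thought that C3 would be a willing partner for attack, although the lone pair on N6 might temper this. The forecaster argued that O9 should already lie close to C3, with the tether doing the work of bringing them together. It reasoned that bending the angle at N6 toward a very acute value would add something to the cost, but it expected the climb to remain small all the same. The forecaster inferred that a step releasing much energy should have its transition state near the reactant side, and it expected the new bond to be still long there.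

Turning to the energies, what follows is electronic energy at ωB97M-V/def2-TZVP on geometries from B3LYP-D3(BJ)/def2-SVP in the gas phase wherever nothing else is named, with each barrier counted from the minimum at the reactant end of the path. For the ring closure the calculation gives a barrier of 40.8 kcal/mol in electronic energy above the minimum at the reactant end of the path at ωB97M-V/def2-TZVP//B3LYP-D3(BJ)/def2-SVP in the gas phase. Across the whole step it gives a reaction energy of -1.4 kcal/mol in electronic energy between the minima at the two ends of the path at ωB97M-V/def2-TZVP//B3LYP-D3(BJ)/def2-SVP in the gas phase. At this level the step releases less energy than the forecaster expected. As to the course of the path, the path has a single stage.

The geometry at the saddle point comes next. The calculation places a C3-O9 distance of 2.04 Å at the transition state, against a C3-O9 distance of 1.38 Å at the product end of the path. For the electronic description, by bond order is meant the Wiberg bond order in the IAO basis, by charge the IAO charge, at B3LYP-D3(BJ)/def2-SVP. The calculation gives a bond order of 0.33 for C3-O9 at the transition state, and C3-O9 stands at -1% of its change in bond order. The two other ring bonds show a bond order of 0.97 for N6-O9 and a bond order of 1.29 for C3-N6. The charges on the two centres can be followed as well. The calculation finds O9 with a charge of -0.52 e at the reactant end of the path and C3 with a charge of 0.10 e. At the saddle point it finds O9 with a charge of -0.59 e at the transition state and C3 with a charge of 0.32 e.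

The verdicts can now be taken item by item. On the height of the climb: the blind forecast of 6.0 kcal/mol for the barrier in electronic energy above the minimum at the reactant end of the path at ωB97M-V/def2-TZVP//B3LYP-D3(BJ)/def2-SVP in the gas phase came out 34.8 kcal/mol too low. On the place of the transition state along the path: the blind forecast that the transition state would be early holds: the transition state is early. On the length of the new bond: the blind forecast of 1.95 Å for C3-O9 at the transition state came out 0.09 Å too short, which counts as a hit.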